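Here is the step on the board: `C(NC1Cc2nc(N)n[c:3](c2N=1)[O-:8])c1ccco1.[CH2:5]([Br:7])C=C>>[O:8]([CH2:5]C=C)[c:3]1nc(N)nc2c1N=C(C2)NCc1occc1.[Br-:7]`. Let us look at the left side. O8 carries the negative charge and sits on C3, a carbon of the six-membered ring, with a ring nitrogen on one side of C3 and a ring-fusion carbon on the other. On the partner, C5 is a methylene carbon that holds Br7 and has a vinyl group next to it. Across the arrow we see one new bond, O8-C5, and C5-Br7 is lost, with the bromine appearing as bromide.

In kind, the step is a displacement of halide from an alkyl halide by an aryloxide.

We have several questions for the calculation. How long are O8-C5 and C5-Br7 in the transition state? What bonding do they carry there? Which partner hands over charge?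

Let us take the lengths. The allyl bromide has C5-Br7 of length 1.98 Å at the reactant end. Beside it we write lengths of 2.09 Å for O8-C5 and 2.43 Å for C5-Br7 at the saddle point, and the product has O8-C5 of length 1.45 Å at the path's product end.

Now the bonding itself. We note that GFN2-xTB supplied charges and Wiberg bond orders. On the board we put O8-C5 with a bond order of 0.28 at the saddle and C5-Br7 with a bond order of 0.49. And C3-O8, the bond between the ring and O8? Here we read C3-O8 with a bond order of 1.43.

What about the charge between the two partners? The substrate has given up charge at the transition state, and the allyl bromide has taken up charge at the transition state.

Our remaining question is how high the step stands.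

The neural network potential OrbMol v2 provided both geometries and energies.

On energies, numbers mean gas-phase electronic energy, counted from the partners' complex, except where stated. For this step the computation returns a barrier of 13.5 kcal/mol. One starting conformer stands behind the barrier. The potential imitates ωB97M-V/def2-TZVPD.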